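In `C[C:1](N)=[C:7]=N.C[N:8](C)[CH3:2]>>[H]/N=[C:7](\[C:1](C)(N)[N:8](C)C)[CH3:2]`, C1 carries a methyl group and an amino group, and its neighbour C7 bears no group beyond its double bonds to C1 and to an imine nitrogen with one hydrogen; N8 carries three methyl groups, among them the one with carbon C2. The steps classed with this one are steps that start from two molecules, taken from a public data set and computed anew; they share one pattern of bonds with it: a carbon-carbon bond forms, a carbon-nitrogen bond forms, a carbon-nitrogen bond breaks and a carbon-carbon double bond becomes a single bond. In the steps of one class the same bonds change and the same ones share an atom; the members have at most 10 non-hydrogen atoms. The cumulated molecule is a ketenimine, with C7 as the central carbon of the chain from C1 to the imine nitrogen. The amine is trimethylamine, a tertiary amine. Two bonds form and one breaks: the methyl carbon C2 passes from N8 to C7, so C2-N8 breaks and C2-C7 forms, and N8 attaches to C1, where N8-C1 forms. Each of the two new bonds joins an atom of the amine to an atom of the ketenimine. C1-C7 drops to a single bond. At the saddle point, C1, C7, C2 and N8 form a ring of four atoms. New in the product are a dimethylamino group on C1, now a saturated carbon, and a methyl group on C7, now an imine carbon. Electronic energies in the gas phase, barriers from the separated molecules; both levels on geometries from B3LYP-D3(BJ)/def2-SVP. 76.9 kcal/mol at B3LYP/def2-SVP, 66.5 kcal/mol at B3LYP-D3(BJ)/def2-SVP: this step's barrier moves by -10.4 kcal/mol between the two. Eight of ten of the 217 steps of its class computed alike show a move between -9.3 kcal/mol and -5.9 kcal/mol, with a median of -7.1 kcal/mol: this step lies under the lower end of that span. What carries over to a next step computed alike is the barrier at B3LYP/def2-SVP plus the class's median, with an allowance of 2.2 kcal/mol, as an estimate of the barrier at B3LYP-D3(BJ)/def2-SVP: of the steps counted, eight of ten or more bear that out. Taken as it is, this step's barrier at B3LYP/def2-SVP misses the one at B3LYP-D3(BJ)/def2-SVP by 10.4 kcal/mol; the sum with the median, 69.8 kcal/mol, is 3.3 kcal/mol off, outside the allowance. This step belongs to the 217 steps counted.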